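In `CC[C:6](=[CH2:4])[C:2](=[OH+])[C:9](C(F)(F)F)=[CH2:8]>>CC[C+:6]1[CH2:4][CH2:8][C:9](C(F)(F)F)=[C:2]1O`, one new bond has to be made, C4-C8, and no bond has to be broken outright. C4 is the methylene end on the side of the cation that carries the ethyl group, and C8 is the methylene end on the side that carries the trifluoromethyl group. Around the new bond the drawing rearranges: C4-C6 drops to a single bond, C9-C8 drops to a single bond, and C2-C9 rises to a double bond. The formal positive charge stands on the oxygen in the reactant and on C6 in the product, where C2 carries a hydroxyl group. The open chain of the reactant becomes a five-membered ring. As drawn, from left to right, this step is a Nazarov cyclisation.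

How high is the saddle point between these two structures? Is that height a single number, or does it depend on the kind of energy, the level of theory and the medium? Unless something else is named, an energy here is an electronic energy at ωB97M-V/def2-TZVP on geometries from B3LYP-D3(BJ)/def2-SVP in the gas phase, and a barrier is counted from the reactant at its lowest located minimum. For the step as drawn, the calculation gives a barrier in electronic energy above the reactant at its lowest located minimum at ωB97M-V/def2-TZVP//B3LYP-D3(BJ)/def2-SVP in the gas phase that comes to 15.5 kcal/mol.

This bare electronic figure is the bottom rung of a ladder of energy kinds. The next rung holds a barrier in electronic energy with zero-point energy above the reactant at its lowest located minimum at ωB97M-V/def2-TZVP//B3LYP-D3(BJ)/def2-SVP in the gas phase that comes to 14.4 kcal/mol. Above it stands a barrier in enthalpy above the reactant at its lowest located minimum at ωB97M-V/def2-TZVP//B3LYP-D3(BJ)/def2-SVP in the gas phase that comes to 14.1 kcal/mol. The ladder continues with a barrier in free energy (harmonic, 1 atm) above the reactant at its lowest located minimum at ωB97M-V/def2-TZVP//B3LYP-D3(BJ)/def2-SVP in the gas phase that comes to 14.7 kcal/mol. The treatment of low modes after Grimme places each vibration's entropy between that of a harmonic oscillator and that of a free rotor, closer to the rotor the softer the vibration, while zero-point energy and enthalpy stay harmonic. That treatment yields a barrier in free energy (low modes after Grimme, 1 atm) above the reactant at its lowest located minimum at ωB97M-V/def2-TZVP//B3LYP-D3(BJ)/def2-SVP in the gas phase that comes to 14.7 kcal/mol. The standard state is the final choice of this kind. With harmonic vibrations, the calculation arrives at a barrier in free energy (harmonic, 1 M) above the reactant at its lowest located minimum at ωB97M-V/def2-TZVP//B3LYP-D3(BJ)/def2-SVP in the gas phase that comes to 14.7 kcal/mol. With the low modes treated as just described, it arrives at a barrier in free energy (low modes after Grimme, 1 M) above the reactant at its lowest located minimum at ωB97M-V/def2-TZVP//B3LYP-D3(BJ)/def2-SVP in the gas phase that comes to 14.7 kcal/mol.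

What happens when the geometries stay and only the method for the energy changes? With the saddle point and the minima on both sides kept as optimised at B3LYP-D3(BJ)/def2-SVP, the barrier in electronic energy above the reactant at its lowest located minimum in the gas phase comes to 14.8 kcal/mol at B3LYP-D3(BJ)/def2-SVP, 15.0 kcal/mol at B3LYP-D3(BJ)/6-31G(d), 16.6 kcal/mol at M06-2X/6-31G(d), 12.7 kcal/mol at PBE0-D3(BJ)/def2-SVP and 15.5 kcal/mol at ωB97M-V/def2-TZVP. Three of these levels can be placed one by one beside the level of the geometries. For the same functional on a different basis set, set against B3LYP-D3(BJ)/def2-SVP, B3LYP-D3(BJ)/6-31G(d)//B3LYP-D3(BJ)/def2-SVP moves the barrier, counted from the reactant at its lowest located minimum, by 0.2 kcal/mol, which counts as about the same, both in electronic energy in the gas phase. For another functional on a different basis set, set against B3LYP-D3(BJ)/def2-SVP, M06-2X/6-31G(d)//B3LYP-D3(BJ)/def2-SVP raises the barrier, counted from the reactant at its lowest located minimum, by 1.8 kcal/mol, both in electronic energy in the gas phase. For another functional on the original basis set, set against B3LYP-D3(BJ)/def2-SVP, PBE0-D3(BJ)/def2-SVP//B3LYP-D3(BJ)/def2-SVP lowers the barrier, counted from the reactant at its lowest located minimum, by 2.1 kcal/mol, both in electronic energy in the gas phase.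

The surrounding medium comes next, with two continuum treatments for each of two solvents. For one solvent, going from the gas phase to a conductor-like polarizable continuum model of toluene at B3LYP-D3(BJ)/def2-SVP, in electronic energy, moves the barrier, counted from the reactant at its lowest located minimum, by 0.8 kcal/mol, which counts as about the same. With its second model, going from the gas phase to the SMD (solvation model based on density) continuum model of toluene at B3LYP-D3(BJ)/def2-SVP, in electronic energy, lowers the barrier, counted from the reactant at its lowest located minimum, by 1.7 kcal/mol. For the other solvent, going from the gas phase to a conductor-like polarizable continuum model of acetonitrile at B3LYP-D3(BJ)/def2-SVP, in electronic energy, lowers the barrier, counted from the reactant at its lowest located minimum, by 1.5 kcal/mol. With its second model, going from the gas phase to the SMD (solvation model based on density) continuum model of acetonitrile at B3LYP-D3(BJ)/def2-SVP, in electronic energy, lowers the barrier, counted from the reactant at its lowest located minimum, by 2.9 kcal/mol.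

Where does the step lead? The path shows a reaction energy in electronic energy between the minima at the two ends of the path at B3LYP-D3(BJ)/def2-SVP in the gas phase that comes to -14.8 kcal/mol. The step has a reaction energy in electronic energy between the minima at the two ends of the path at ωB97M-V/def2-TZVP//B3LYP-D3(BJ)/def2-SVP in the gas phase that comes to -15.1 kcal/mol.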